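`c1ccc([CH:4]=[N+:9]=[N-:8])cc1.FC(F)(F)OC[C:2]#[CH:7]`

Two bonds have to be made, C4-C7 and N8-C2, to get from the left side to the right side of `c1ccc([CH:4]=[N+:9]=[N-:8])cc1.FC(F)(F)OC[C:2]#[CH:7]>>FC(F)(F)OC[C:2]1=[CH:7][C@@H:4](c2ccccc2)[N:9]=[N:8]1`. As drawn, from left to right, this step is a 1,3-dipolar cycloaddition of a diazo compound to an alkyne.

I read the drawing first, as I do with any reaction plan. Start on the left with `[N-:8]=[N+:9]=[CH:4]c1ccccc1`. C4 carries a phenyl ring and one hydrogen and is double-bonded to N9, which bears the formal plus charge; N9 is double-bonded in turn to the end nitrogen N8, which bears the formal minus charge. The molecule is neutral overall. The other partner is `[CH:7]#[C:2]COC(F)(F)F`. Its triple bond runs between C2 and C7: C7 is the terminal carbon with its hydrogen, and C2 carries a methylene group that leads through an oxygen to the trifluoromethyl group.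

On the right stands `FC(F)(F)OC[C:2]1=[CH:7][C@@H:4](c2ccccc2)[N:9]=[N:8]1`, with a five-membered ring. Reading round that ring gives C4, N9, N8, C2, C7 and back to C4. C4, N9 and N8 come from the one partner, C2 and C7 from the other. C4 keeps its phenyl ring and its hydrogen. C4-N9 drops to a single bond. C7-C2 is drawn triple on the left and double on the right, and N8-N9 is drawn double on both sides. The methylene group stays on C2 and the hydrogen stays on C7. The trifluoromethyl group and the phenyl ring appear unchanged on the right.

That much the drawing tells me. The rest needs numbers. What follows is electronic energy at B3LYP-D3(BJ)/def2-SVP in the gas phase, with each barrier counted from the complex of the two partners, wherever nothing else is named. The bond orders are of Wiberg's kind, in the IAO basis.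

Where does the transition state lie? The transition state lies at 30% of the stretch of the path in which the bonds change. How far have the forming bonds come by then? The two forming bonds have made 26% of their change in bond order at the transition state, on average: by that measure (under 40% early, over 60% late) it is early; where it lies on the way, in per cent of the stretch, is another measure. How high does that point stand? The calculation finds a 15.2 kcal/mol barrier above the complex of the two partners, in electronic energy at B3LYP-D3(BJ)/def2-SVP in the gas phase. A second calculation on the same geometry gives a 17.2 kcal/mol barrier above the complex of the two partners, in electronic energy at ωB97M-V/def2-TZVP//B3LYP-D3(BJ)/def2-SVP in the gas phase. Along the path the bonds change in one stage.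

What do C4-C7 and N8-C2 look like partway along the stretch? At 51% of the stretch of the path in which the bonds change, the electronic energy at B3LYP-D3(BJ)/def2-SVP in the gas phase is 7.9 kcal/mol above the complex of the two partners, with C4-C7 at 1.93 Å (bond order 0.64), N8-C2 at 2.15 Å (0.49). And what are those two distances at the last point worth a look? At 98% of that stretch the energy is -33.8 kcal/mol, with C4-C7 at 1.54 Å (bond order 0.99), N8-C2 at 1.54 Å (0.99). At 98% of that stretch the path is not yet at its end: the energy there lies 12.7 kcal/mol above the minimum at the product end of the path. The step as drawn has a reaction energy that comes to -46.5 kcal/mol between the minima at the two ends of the path, in electronic energy at B3LYP-D3(BJ)/def2-SVP in the gas phase.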